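We write the step on the board: `O=c1o[cH:4][cH:5][cH:2][c:6]1Cl.CS[C:1]#[CH:8]>>CS[C:1]1=[CH:8][C@:6]2(Cl)C(=O)O[C@H:4]1[CH:5]=[CH:2]2`. On seeing these structures the forecaster thought of the ring as a four-carbon diene running from C4 through C5 and C2 to C6. As drawn, from left to right, this step is a Diels-Alder reaction of a 2-pyrone with an alkyne. Partner A is `O=c1o[cH:4][cH:5][cH:2][c:6]1Cl`, which bears C2, C4, C5 and C6, and partner B is `[CH:8]#[C:1]SC`, which bears C1 and C8.

The forecaster reasoned that the lactone carbonyl and the chlorine on C6 would lower the frontier orbitals of partner A. It reasoned that the methylthio group on C1 would raise partner B and push charge to C8. The forecaster expected electrons to flow from partner B into partner A. It judged C8 to be the charge-rich end of the alkyne and mistook C6 for the more electrophilic end of the diene, which in this pyrone is C4. From that pairing the forecaster expected C6-C8 to be noticeably more advanced than C4-C1 at the transition state. It expected C4-C1 to lag because it mistakenly thought that bond would join two substituted carbons, though C4 is an unsubstituted CH of the pyrone ring. The forecaster concluded that the saddle point would be asynchronous, with a short C6-C8 and a stretched C4-C1. The forecaster pictured a geometry midway between the separated partners and the bicyclic lactone. It concluded that the position would be central. For the barrier the forecaster argued that partner A would have to give up its delocalization. It argued that the alkyne would bring no polar activating group beyond the sulfur. The forecaster expected the cost of joining two molecules to add to the free energy, and it thought the regiochemistry would add a bit because the pairing would be less than electronically ideal.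

Now we turn to the calculation, and the drawing gives us the bookkeeping to start from. Two bonds form, C6-C8 and C4-C1. C2-C5 rises to a double bond. C6-C2 drops to a single bond, and so does C5-C4. C8-C1 goes from a triple bond to a double bond.

Let us take the saddle point as the calculation optimises it and put a ruler across the two gaps. The optimised structure has a C6-C8 distance of 2.23 Å at the transition state. The forecast of 2.15 Å for C6-C8 is 0.08 Å shorter than the calculated value and counts as a hit. On the other side of the new ring we find a C4-C1 distance of 2.21 Å. The forecast of 2.40 Å for C4-C1 is 0.19 Å longer than the calculated value. As a yardstick we write down a C6-C8 distance of 1.53 Å at the product end of the path and a C4-C1 distance of 1.53 Å.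

Distances are one measure, and we turn from them to the bonding itself: the charges are IAO charges and the bond orders are of Wiberg's kind, in the IAO basis, at B3LYP-D3(BJ)/def2-SVP. The two new links carry a bond order of 0.32 for C6-C8 at the transition state and a bond order of 0.34 for C4-C1. Inside the old ring the saddle point has a bond order of 1.46 for C2-C5, a bond order of 1.36 for C6-C2 and a bond order of 1.37 for C5-C4. Between the alkyne carbons we find a bond order of 2.36 for C8-C1. How far have the new links come? C6-C8 has covered 33% of the way to its product bond order, and C4-C1 has covered 34% of the way to its product bond order. The two forming bonds have made 34% of their change in bond order on average. The blind forecast that the transition state would be central does not hold: the saddle point is early. Along the path the bonds change in one stage.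

Now the energies, and unless something else is named, an energy here is a free energy (low modes after Grimme, 1 atm) at ωB97M-V/def2-TZVP on geometries from B3LYP-D3(BJ)/def2-SVP in the gas phase, and a barrier is counted from the separated molecules. We pull the saddle point apart into its two distorted partners and write the account on the board. The 19.0 kcal/mol of electronic energy to distort partner A, the 12.3 kcal/mol of electronic energy to distort partner B and the electronic interaction energy of -16.1 kcal/mol between them add up to the barrier of 15.2 kcal/mol in electronic energy above the separated molecules at B3LYP-D3(BJ)/def2-SVP in the gas phase. The electronic distortion energy of partner B at B3LYP-D3(BJ)/def2-SVP in the gas phase, 12.3 kcal/mol, is smaller than that of partner A, 19.0 kcal/mol.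

We ask next what a surrounding continuum does to that electronic climb. Going from the gas phase to the SMD (solvation model based on density) continuum model of acetonitrile at B3LYP-D3(BJ)/def2-SVP, in electronic energy, raises the barrier, counted from the separated molecules, by 1.1 kcal/mol. Going from the gas phase to the SMD (solvation model based on density) continuum model of toluene at B3LYP-D3(BJ)/def2-SVP, in electronic energy, moves the barrier, counted from the separated molecules, by 0.3 kcal/mol, which counts as about the same.

For the two ends of the step the calculation has a reaction energy of -22.8 kcal/mol in free energy (low modes after Grimme, 1 atm) between the separate, relaxed molecules of the two sides at ωB97M-V/def2-TZVP//B3LYP-D3(BJ)/def2-SVP in the gas phase.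

The free-energy barrier comes last, and we write it down at every level the calculation offers. With the saddle point and the minima on both sides kept as optimised at B3LYP-D3(BJ)/def2-SVP, the barrier in free energy (low modes after Grimme, 1 atm) above the separated molecules in the gas phase comes to 29.4 kcal/mol at B3LYP-D3(BJ)/def2-SVP, 38.5 kcal/mol at B3LYP/6-31G(d), 32.7 kcal/mol at B3LYP-D3(BJ)/def2-TZVP, 29.4 kcal/mol at PBE0-D3(BJ)/def2-TZVP and 33.6 kcal/mol at ωB97M-V/def2-TZVP. The blind forecast of 29.0 kcal/mol for the barrier in free energy (low modes after Grimme, 1 atm) above the separated molecules at ωB97M-V/def2-TZVP//B3LYP-D3(BJ)/def2-SVP in the gas phase lies 4.6 kcal/mol under the calculated value.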